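Can you walk me through which atoms change in this step, and what the molecules are on each side?

Gladly; here is the step as drawn: `[BH3-:7][NH3+:6].CC(C)CC[C:8](C)=[O:3]>>[BH2:7][NH2:6].CC(C)CC[C@@H:8](C)[OH:3]`.

As drawn, from left to right, this step is a transfer of two hydrogens from an amine borane to a carbonyl group.

Start with the groups at the reacting atoms. On the left, the amine borane `[BH3-:7][NH3+:6]` has B7 bonded to N6. B7 carries three hydrogens, H7 among them, and a formal negative charge. N6 carries three hydrogens, H6 among them, and a formal positive charge. Its partner is the ketone `C[C:8](=[O:3])CCC(C)C`, whose carbonyl carbon C8 bears O3, a methyl group and a chain of two methylene groups ending in an isopropyl group.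

On the right stand two neutral molecules. One is aminoborane, `[BH2:7][NH2:6]`, in which B7 and N6 each carry two hydrogens. The other is the alcohol `CC(C)CC[C@@H](C)O`.

Now follow the hydrogens. H7 passes from B7 to C8: B7-H7 breaks and H7-C8 forms. H6 passes from N6 to O3: H6-N6 breaks and H6-O3 forms. C8-O3 drops to a single bond. C8 now carries four different groups, the former H7, O3, the methyl group and the chain, and it is drawn as a stereocentre with one defined configuration.

By reaction energy is meant the difference between the separate, relaxed molecules of the two sides; one set of geometries, optimised at B3LYP-D3(BJ)/def2-SVP, serves both levels; all energies are electronic energies in the gas phase.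

This step's reaction energy reads -21.2 kcal/mol at M06-2X/def2-TZVP and -19.0 kcal/mol at ωB97M-V/def2-TZVP, a shift of +2.2 kcal/mol.

Within the class, over 296 counted steps, shifts run from +2.0 kcal/mol to +2.7 kcal/mol in eight cases of ten, with a median of +2.3 kcal/mol; this step, one of those counted, lies inside that span.

Given a further step of the class, the estimate of the reaction energy at ωB97M-V/def2-TZVP is the value at M06-2X/def2-TZVP plus 2.3 kcal/mol, usually to within 0.4 kcal/mol, as far as that span reaches from the median; the margin tells how well the one level can stand in for the other in this class, not how accurate either is.

Applied to this step, the rule turns -21.2 kcal/mol into -18.9 kcal/mol (plus 2.3 kcal/mol), where ωB97M-V/def2-TZVP gives -19.0 kcal/mol, a gap of 0.1 kcal/mol, inside the margin.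

How often such an estimate holds was counted on some computed cases of the class; for further cases it may hold less often.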